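`N#Cc1ccc([N:7]=[N+:6]=[N-:9])cc1.C[CH:4]=[CH2:2]>>C[C@H:4]1[N:9]=[N:6][N:7](c2ccc(C#N)cc2)[CH2:2]1`

`N#Cc1ccc([N:7]=[N+:6]=[N-:9])cc1.O=C(C(F)(F)F)[CH:4]=[CH2:2]>>N#Cc1ccc([N:7]2[N:6]=[N:9][C@@H:4](C(=O)C(F)(F)F)[CH2:2]2)cc1`

The two reactions shown share their class: either one, taken from left to right as drawn, is a 1,3-dipolar cycloaddition of an azide to an alkene.

One group separates the two reactions: the methyl group on C4 of the methyl member is replaced, at that same atom, by a trifluoroacetyl group in the trifluoroacetyl member. The left-hand side of each reaction holds two separate molecules. One is the same aryl azide in both members, a benzene ring with a cyano group and, para to it, the chain N7, N6, N9; N7 is bonded to the ring, N6 carries a formal positive charge and N9 a formal negative charge. The other is a terminal alkene with the double bond C2-C4, in which C2 is a methylene end and C4 bears the varied group. The right-hand side of each reaction holds one neutral molecule with a five-membered ring of N7, N6, N9, C4 and C2. It has two bonds that the left-hand side lacks, the new single bonds N7-C2 and N9-C4. N7-N6 drops to a single bond, and C2-C4 drops to a single bond. The formal charges are gone, and no connection between atoms is broken. The varied group stands directly on C4, an atom whose bonds change: on the left-hand side C4 belongs to the double bond, and on the right-hand side it is a ring carbon bonded to N9. In the trifluoroacetyl member the carbonyl carbon is the group's atom bonded to C4, and it carries the oxygen and the trifluoromethyl group.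

Right-hand side less left-hand side, taken between the separate, relaxed molecules of the two sides: that is either member's reaction energy; the four numbers rest on the structures optimised in the gas phase; which member has the lower, that is the more negative, reaction energy is said only for differences above 1.0 kcal/mol; only the medium changes; the reaction energies stay electronic and at B3LYP-D3(BJ)/def2-SVP.

For the reaction energy in the gas phase the calculation returns -30.4 kcal/mol for the methyl member and -25.2 kcal/mol for the trifluoroacetyl member; the two differ by 5.2 kcal/mol, with the methyl member the lower.

The reaction energies in a conductor-like polarizable continuum model of acetonitrile are -32.8 kcal/mol (the methyl member) and -26.8 kcal/mol (the trifluoroacetyl member); the two differ by 6.0 kcal/mol, with the methyl member the lower.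

Run the trifluoroacetyl member's reaction forwards and the methyl member's backwards, on paper: the energy of that exchange is the trifluoroacetyl member's reaction energy less the methyl member's.

From the gas phase to the conductor-like model of acetonitrile, -2.4 kcal/mol is the shift of the methyl member's reaction energy and -1.6 kcal/mol that of the trifluoroacetyl member's; the difference between the two changes by 0.8 kcal/mol, from +5.2 kcal/mol to +6.0 kcal/mol.

From 758 reactions of this class 837 pairs were formed and counted: signs aside, the median is 1.0 kcal/mol for a reaction energy's shift and 0.5 kcal/mol for a difference's change, and 1.3 kcal/mol bounds the change in eight pairs out of ten; for the 574 pairs that can be ranked in the gas phase, the ranking in the conductor-like model of acetonitrile is the same in 505, reversed in 8 and too close to call in 61; this pair was itself counted for the class.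

For a pair of the class that was not counted, take the difference in the conductor-like model of acetonitrile to be its value in the gas phase: within 1.3 kcal/mol of that value eight times out of ten; the lower member stays the lower in 505 of 574 pairs that can be ranked; single reaction energies are shifted at least twice as much, 1.0 kcal/mol against 0.5 kcal/mol in the median; the counts compare one setting with the other and give no verdict on the continuum model.

For this pair the rule is off by 0.8 kcal/mol, a miss within the 1.3 kcal/mol that covers eight pairs in ten; the methyl member stays the lower member, in the gas phase and in the conductor-like model of acetonitrile.

How often such an estimate holds was counted on some computed cases of the class; for further cases it may hold less often.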